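Notes to self on what "the barrier" means, using this step: `C[C:1](=[CH2:2])[N-:4][N+:9]#[C:7]c1ccco1>>C[C:1]1=[N:4][N:9]=[C:7](c2ccco2)[CH2:2]1`. On the left, C1 carries a methyl group and a double bond to the methylene end C2, and its third bond goes to N4, which bears a formal negative charge. N4 is bonded to N9, which bears a formal positive charge. N9 is triply bonded to C7, and C7 carries the furan ring. On the right, the formal charges are gone. The product has a second five-membered ring beside the furan. C7-C2 forms. C1-C2 drops to a single bond, and N4-C1 rises to a double bond. C7-N9 is drawn triple on the left and double on the right. The step drawn here, read from left to right, is a 1,5-electrocyclisation of an N-vinyl nitrile imine.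

How high is the saddle point on the way to that ring? And which number deserves the name, given that one saddle point can be quoted in several kinds of energy and from more than one zero? To fix the convention: barriers are counted from the reactant at its lowest located minimum; unless something else is named they are given in electronic energy, in the gas phase, at ωB97M-V/def2-TZVP//B3LYP-D3(BJ)/def2-SVP. The reference value is a 12.4 kcal/mol barrier in electronic energy above the reactant at its lowest located minimum at ωB97M-V/def2-TZVP//B3LYP-D3(BJ)/def2-SVP in the gas phase.

Now walk through the kinds of energy. Zero-point energy comes in with an 11.7 kcal/mol barrier in electronic energy with zero-point energy above the reactant at its lowest located minimum at ωB97M-V/def2-TZVP//B3LYP-D3(BJ)/def2-SVP in the gas phase. Enthalpy is the next stop, at an 11.1 kcal/mol barrier in enthalpy above the reactant at its lowest located minimum at ωB97M-V/def2-TZVP//B3LYP-D3(BJ)/def2-SVP in the gas phase.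

The free energy of activation is the free-energy gap between the transition state and the reactant, the quantity that enters the rate constant in transition state theory. For this molecule, the calculation has a 12.8 kcal/mol barrier in free energy (harmonic, 1 atm) above the reactant at its lowest located minimum at ωB97M-V/def2-TZVP//B3LYP-D3(BJ)/def2-SVP in the gas phase. The low modes get a different treatment in a 12.3 kcal/mol barrier in free energy (low modes after Grimme, 1 atm) above the reactant at its lowest located minimum at ωB97M-V/def2-TZVP//B3LYP-D3(BJ)/def2-SVP in the gas phase. The standard state is the last thing to vary, and it appears in a 12.8 kcal/mol barrier in free energy (harmonic, 1 M) above the reactant at its lowest located minimum at ωB97M-V/def2-TZVP//B3LYP-D3(BJ)/def2-SVP in the gas phase and in a 12.3 kcal/mol barrier in free energy (low modes after Grimme, 1 M) above the reactant at its lowest located minimum at ωB97M-V/def2-TZVP//B3LYP-D3(BJ)/def2-SVP in the gas phase.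

Where does the count start? There is one molecule here and no partner to separate from. The minimum at the reactant end of the path still counts as a starting point of its own, and the computed value from there is a 12.4 kcal/mol barrier in electronic energy above the minimum at the reactant end of the path at ωB97M-V/def2-TZVP//B3LYP-D3(BJ)/def2-SVP in the gas phase.

Last, where the step leads. The step shows a reaction energy of -41.5 kcal/mol in electronic energy between the minima at the two ends of the path at B3LYP-D3(BJ)/def2-SVP in the gas phase. The path ends with a reaction energy of -52.5 kcal/mol in electronic energy between the minima at the two ends of the path at ωB97M-V/def2-TZVP//B3LYP-D3(BJ)/def2-SVP in the gas phase.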